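In `C[N:5]1[C:6](=O)[C@H:3](C)[C@H:1]1C>>C/[N:5]=[CH:1]\C.C[CH:3]=[C:6]=O`, the groups at the reacting atoms can be read off directly: N5 carries a methyl group, C1 and C3 each carry a methyl group and a hydrogen, and C6 carries a doubly bonded oxygen. A carbon-carbon bond breaks, a carbon-nitrogen bond breaks, a carbon-carbon single bond becomes a double bond and a carbon-nitrogen single bond becomes a double bond: this pattern the step shares with the other members of its class, steps that start from one molecule, all from two public data sets, all recomputed at one level. The class takes in which changing bonds share an atom and leaves out all else in a structure; in size the members go up to 9 non-hydrogen atoms. The reactant is a beta-lactam: a ring of four atoms in which N5 is joined to C1 and to the carbonyl carbon C6, while C3 links C6 to C1. All four ring atoms are reacting atoms, and all four ring bonds change. C1-C3, between the two ring carbons that carry methyl groups, breaks, and N5-C6, the amide bond, breaks on the opposite side of the ring. The ring is gone from the drawn products, which are two molecules. C1-N5 rises to a double bond in the imine `C/[CH:1]=[N:5]\C`, and C3-C6 rises to a double bond in the ketene `C[CH:3]=[C:6]=O`. C6 now stands between two double bonds, one to oxygen and one to C3, and N5 now bears its methyl group and C1 alone. At the transition state the reacting atoms C1, C3, C6 and N5 form a ring of four atoms. The two barriers told here count from the minimum at the reactant end of the path; in this class one molecule passes through the saddle point; all at B3LYP-D3(BJ)/def2-SVP in the gas phase, the geometries and harmonic frequencies too. The zero-point energy is the vibrational energy left at absolute zero; the saddle point's share less the starting point's is added to the electronic barrier. This step's barrier is 68.3 kcal/mol in electronic energy and 65.1 kcal/mol with zero-point energy: a correction of -3.2 kcal/mol. Four in five of 77 counted steps of the class show a correction from -3.9 kcal/mol to -1.9 kcal/mol, median -3.1 kcal/mol; this step's correction lies inside that range. An estimate for a further step of the class: its electronic barrier with 3.1 kcal/mol taken off, give or take 1.2 kcal/mol; at least four counted steps in five bear that out. Here: 68.3 kcal/mol less 3.1 kcal/mol leaves 65.2 kcal/mol, against 65.1 kcal/mol computed: 0.1 kcal/mol apart, inside the margin.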